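`CCNC[C@H](O)COc1cc2c(cc1OC)[C:4](=[O:3])[C@H](C)OC2.[RuH:1]<-1<-2<-3<-4<-5<-6(<-[cH]7[cH]2[c]6([cH]5[cH]4[c]73C(C)C)C)[O]CC[NH:5]1C`

A: Ru1 carries H1, and N5 beside it carries H5 and a methyl group. Here is the step. `CCNC[C@H](O)COc1cc2c(cc1OC)[C:4](=[O:3])[C@H](C)OC2.[RuH:1]<-1<-2<-3<-4<-5<-6(<-[cH]7[cH]2[c]6([cH]5[cH]4[c]73C(C)C)C)[O]CC[NH:5]1C>>CCNC[C@H](O)COc1cc2c(cc1OC)[C@@H:4]([OH:3])[C@H](C)OC2.[Ru:1]<-1<-2<-3<-4<-56([O]CC[N:5]6C)<-[cH]6[c]1(C)[cH]5[cH]4[c]3(C(C)C)[cH]26`

B: Arrows in the drawing mark atoms through which ligands lend electrons to the metal, and neighbouring carbons with arrows are held side-on as one unit. At the start Ru1 carries cymene and an amino alkoxide. The alkoxide oxygen and N5 complete a five-membered ring with Ru1.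

A: The other molecule carries the carbonyl, with O3 on C4. C4 sits in a six-membered ring that also holds a ring oxygen and a carbon bearing a methyl group, and that ring is fused to a benzene ring. The benzene ring bears a methoxy group and an ether side chain with a hydroxyl group and an ethylamine end. What happens between the two?

B: What happens here is the reduction of a carbonyl group by a ruthenium hydride and the amine bound beside it. By the drawing, C4-H1 and O3-H5 form, and Ru1-H1 and N5-H5 break. The two drawn molecules make up a single complex at the start and at the end.

A: Ru1, N5, H5, O3, C4 and H1 then make up one six-membered ring.

B: The source of energies and geometries is a neural network potential, OrbMol v2.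

A: Now the forecast.

B: The forecaster had the drawing, the kind of step, the method and a note on the starting form, but no number. The forecaster reasoned that the neutral, electron-rich arene and the hard alkoxide pushed H1 off Ru1 as a strongly hydridic hydrogen, while N5, bound to the metal, made H5 acidic. It expected the pair to deliver both hydrogens through a six-membered ring in one concerted, asynchronous step, with hydride transfer leading and H5 staying mostly on N5. It judged C4 a poorer acceptor, as the ring alkoxy group para to the carbonyl donates into it, with the oxygen on the adjacent ring carbon offsetting part of this and the methyl group beside C4 adding some crowding. It reasoned that the bicyclic frame held the carbonyl in conjugation, which had to be partly lost as C4 pyramidalised. It counted the hydrogen bond from H5 to O3 in the bound start against the barrier, along with any hold of the side chain's hydroxyl and amine on the alkoxide. With a strong hydride donor and little charge separation, it expected a small barrier and a moderately advanced saddle point, with H1 still far from C4 and only a little stretched from Ru1.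

A: What did the calculation find at the saddle point?

B: At the transition state the hydride lies nearer to carbon than to the metal but still bridges both, and the proton is on the move. C4-H1 is 1.18 Å in the transition state, and Ru1-H1 comes to 1.99 Å at the transition state. O3-H5 is 1.37 Å in the transition structure, and N5-H5 comes to 1.16 Å in the transition state. Ru1-N5 stands at 2.12 Å in the transition state, and O3-C4 reads 1.34 Å at the saddle. At the transition state the angle Ru1-H1-C4 comes to 150°, and the angle N5-H5-O3 measures 170° at the saddle point. No bond lengths are given for the start and the end, as too few were checked.

A: How did the forecast distances fare?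

B: On C4-H1 in the transition state the forecaster named 1.55 Å, which is 0.37 Å too long, and the forecast of 1.75 Å for Ru1-H1 at the saddle ended up 0.24 Å too short. The path runs through to the alcohol, and it is less sure that no ion pair, with the hydride alone moved, lies on the way behind a saddle point of its own. OrbMol v2 aims to copy ωB97M-V/def2-TZVPD, and a small network trained at this level on similar steps corrected the electronic energies.

A: And the energies of the step?

B: Gas-phase electronic energy is meant, counted from the starting form. The step has a barrier of 14.1 kcal/mol. Just one starting conformer and arrangement of the partners was followed. The end minus the start is -0.5 kcal/mol, too little to call one the lower. On the barrier the forecaster said 9.0 kcal/mol, which is 5.1 kcal/mol too low. Zero-point energy is left out of the electronic energies, while a hydrogen moves in this step.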